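`Clc1ccc([CH:6]=[N+:7]=[N-:4])cc1.C[C:5]#[C:8]Br>>C[C:5]1=[C:8](Br)[N:4]=[N:7][C@H:6]1c1ccc(Cl)cc1`

`COC(=O)[CH:6]=[N+:7]=[N-:4].C[C:5]#[C:8]Br>>COC(=O)[C@@H:6]1[N:7]=[N:4][C:8](Br)=[C:5]1C`

Each of the two reactions drawn here, read from left to right, is a 1,3-dipolar cycloaddition of a diazo compound to an alkyne.

The single change between the two structures is the group on C6: a 4-chlorophenyl group in the 4-chlorophenyl member, a methoxycarbonyl group in the methoxycarbonyl member. C6 is an atom that gains a bond in the reaction, so the varied group sits directly on a reacting atom. In the 4-chlorophenyl member a ring carbon of the group is bonded to C6, and in the methoxycarbonyl member the carbonyl carbon is. Each diazo compound has the chain C6, N7, N4, with a hydrogen atom on C6, the formal positive charge on N7 and the formal negative charge on N4. The alkyne partner is the same in both members: its triple bond joins C5, which carries a methyl group, to C8, which carries a bromine atom. Two bonds form, C6-C5 and N4-C8, and no bond breaks in the drawing. C6-N7 drops to a single bond, and C5-C8 becomes a double bond. Each product is a five-membered ring of C6, C5, C8, N4 and N7, in which N4 and N7 are joined by a double bond and all substituents stay on their atoms.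

No structure is optimised anew in the solvent model: the geometries are the gas-phase ones; the zero of both barriers is the separated molecules; a gap is called only where it is larger than 1.0 kcal/mol; electronic energy and the level B3LYP-D3(BJ)/def2-SVP apply to every barrier here.

The 4-chlorophenyl member comes to a barrier of 14.1 kcal/mol in the gas phase, the methoxycarbonyl member to one of 16.6 kcal/mol; the 4-chlorophenyl member's is the lower by 2.5 kcal/mol.

In a conductor-like polarizable continuum model of toluene one finds a barrier of 14.6 kcal/mol for the 4-chlorophenyl member and of 17.5 kcal/mol for the methoxycarbonyl member; the 4-chlorophenyl member's is the lower by 2.9 kcal/mol.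

The change from the gas phase to the conductor-like model of toluene moves the 4-chlorophenyl member's barrier by +0.5 kcal/mol and the methoxycarbonyl member's by +0.9 kcal/mol; with its sign, as the methoxycarbonyl member's barrier less the 4-chlorophenyl member's, the gap reads +2.5 kcal/mol and then +2.9 kcal/mol: a move of 0.4 kcal/mol.

Over 326 counted pairs, made of 312 reactions of this class, 0.9 kcal/mol is the median size of a barrier's move and 0.3 kcal/mol that of a gap's; eight of ten gaps move by 0.7 kcal/mol or less; where the gap is called in the gas phase, in 225 pairs, the order holds in the conductor-like model of toluene in 211, turns in none and is too close to call in 14; the count takes in this pair too.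

As for a further pair of this class, carry the gap over from the gas phase to the conductor-like model of toluene unchanged and allow 0.7 kcal/mol, which covers eight cases of ten; the barriers themselves move at least twice as far: 0.9 kcal/mol in the median against 0.3 kcal/mol; what is counted is what the change of medium does to a pair's gap, not the error of the continuum model.

With 0.4 kcal/mol, the move of this pair's gap lies within the allowance of 0.7 kcal/mol; and the order stands: the lower barrier is the 4-chlorophenyl member's in the gas phase and in the conductor-like model of toluene.

How often such an estimate holds was counted on some computed cases of the class; for further cases it may hold less often.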